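In `CC(C#N)([CH3:9])[CH2:3][OH:7]>>CC1(C#N)[CH2:9][CH2:3]1.[OH2:7]`, C9-C3 has to form, O7-H9 has to form, C9-H9 has to break and C3-O7 has to break. A carbon-carbon bond forms, a hydrogen-oxygen bond forms, a carbon-hydrogen bond breaks and a carbon-oxygen bond breaks: this pattern the step shares with the other members of its class, steps that start from one molecule, all from two public data sets, all recomputed at one level. In the steps of one class the same bonds change and the same ones share an atom; the members have at most 10 non-hydrogen atoms.

What is the starting molecule? `CC(C)(C#N)CO` is an alcohol and a nitrile in one neutral molecule. Its central carbon is quaternary and carries four groups: a cyano group, two methyl groups and a hydroxymethyl group.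

Where do the reacting atoms sit in it? C9 is the carbon of one methyl group, and H9 is one of the three hydrogens on that carbon. C3 is the methylene carbon of the hydroxymethyl group. It bears two hydrogens and O7, and O7 bears a hydrogen of its own.

How are C9 and C3 related as drawn? They share one neighbour, the quaternary carbon, and that same carbon bears the cyano group.

What stands at the end of the step? There are two neutral molecules. `CC1(C#N)[CH2:9][CH2:3]1` holds a new ring of three carbons, in which C9 and C3 are bonded to each other and each bears two hydrogens. `[OH2:7]` is water, and its oxygen O7 now bears the former H9.

Which atoms make up the ring at the saddle point? The ring of the reacting atoms there has four members: C9, H9, O7 and C3.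

One level throughout, B3LYP-D3(BJ)/def2-SVP, geometries and harmonic frequencies included; 298.15 K, an ideal gas at 1 atm; in this class one molecule passes through the saddle point; each barrier is taken from the minimum at the reactant end of the path. Three terms lead from the electronic barrier to the free energy of activation: zero-point energy, thermal enthalpy, and minus the temperature times the entropy, each as a change. This step's barrier goes from 99.8 kcal/mol in electronic energy to 93.4 kcal/mol in free energy: by -6.4 kcal/mol. -0.6 kcal/mol is the entropy term by itself: translation and nearly all rotation of the single molecule carry through to the saddle point unchanged. Over 34 counted steps of the class: a median correction of -4.8 kcal/mol, -6.7 kcal/mol to -3.3 kcal/mol for four in five; this step's correction lies inside that range. Taking 4.8 kcal/mol off the electronic barrier of each of these steps gave the one in free energy to within 1.9 kcal/mol in at least four cases in five: the margin to keep. Applied here the rule yields 95.0 kcal/mol, the calculation 93.4 kcal/mol; that leaves 1.6 kcal/mol, which is inside the margin.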